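The amine borane `[BH3-:8][NH3+:4]` carries three hydrogens on boron and three on nitrogen, and as drawn boron holds the formal negative charge and nitrogen the formal positive one. B8 and N4 are the two atoms of its central bond; H8 is one of the hydrogens on B8, and H4 is one of those on N4. The aldehyde `CCOC(C)(C)[CH:3]=[O:9]` has its carbonyl carbon C3 bearing one hydrogen and joined to a fully substituted carbon, which carries two methyl groups and an ethoxy group. O9 is the carbonyl oxygen and has no other neighbour.

Drawn with labels on the reacting atoms, the step is `[BH3-:8][NH3+:4].CCOC(C)(C)[CH:3]=[O:9]>>[BH2:8][NH2:4].CCOC(C)(C)[CH2:3][OH:9]`.

The step drawn here, read from left to right, is a transfer of two hydrogens from an amine borane to a carbonyl group.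

On the left of the drawing, H8 sits on B8 and H4 on N4. On the right, the former H8 sits on C3 and the former H4 on O9. Two bonds form, H8-C3 and H4-O9, and two break, B8-H8 and H4-N4. C3-O9 drops to a single bond. C3 then bears two hydrogens and O9 bears one, while the fragment that remains keeps B8 joined to N4, each with two hydrogens and neither with a formal charge.

The structures leave open where on the path the transition state lies and how high it stands. Charges are IAO charges and bond orders are Wiberg bond orders in the IAO basis. The level is B3LYP-D3(BJ)/def2-SVP in the gas phase and the energies are given in electronic energy, unless something else is named; a barrier is counted from the complex of the two partners.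

The atoms to look at are H8 and H4. At 1% of the stretch of the path in which the bonds change the electronic energy at B3LYP-D3(BJ)/def2-SVP in the gas phase is 4.3 kcal/mol above the complex of the two partners, with H4-O9 at 1.73 Å (bond order 0.09), H8-C3 at 2.00 Å (0.07), H4-N4 at 1.04 Å (0.81), B8-H8 at 1.23 Å (0.89).

Where on the way does the transition state lie? The transition state lies at 40% of the stretch of the path in which the bonds change. How high is it? The calculation gives an 8.2 kcal/mol barrier in electronic energy above the complex of the two partners at B3LYP-D3(BJ)/def2-SVP in the gas phase. Next to that figure stands an 11.7 kcal/mol barrier in electronic energy above the complex of the two partners at ωB97M-V/def2-TZVP//B3LYP-D3(BJ)/def2-SVP in the gas phase.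

How far have the bonds come at that point? Judged by how far the bond changes have come at the transition state, 34% on average (under 40% early, over 60% late), the transition state is early; the per cent of the stretch says where it lies on the way, which is another measure. Of the two bonds at H8, which has come further at the transition state? B8-H8 and H8-C3 are about equally far along at the transition state. And between H8-C3 and H4-O9? H8-C3 is further along than H4-O9 at the transition state. Along the path the bonds change in one stage. Do H4-O9 and H4-N4 change together or one after the other? Along the path H4-O9 and H4-N4 change together.

The view now moves to O9 and C3, which carry H4 and the former H8 on the right of the drawing. At 97% of the stretch of the path in which the bonds change the electronic energy at B3LYP-D3(BJ)/def2-SVP in the gas phase is 13.1 kcal/mol below the complex of the two partners, with H4-O9 at 0.97 Å (bond order 0.79), H8-C3 at 1.11 Å (0.88), H4-N4 at 1.88 Å (0.08), B8-H8 at 1.94 Å (0.07). At 97% of that stretch the path is not yet at its end: the energy there lies 4.4 kcal/mol above the minimum at the product end of the path. The calculation assigns the step a reaction energy in electronic energy between the minima at the two ends of the path at B3LYP-D3(BJ)/def2-SVP in the gas phase that comes to -17.5 kcal/mol.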